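Look first at what stays the same on both sides of the step. You find the six-membered sugar ring with its ring oxygen, its fluorine, its hydroxyl groups and its hydroxymethyl group. You also find the six-membered ring with two nitrogens and a carbonyl group, joined to the sugar through one of those nitrogens. Now here is the step.

`[Au+:2]<-1(<-[C:5](#[C:1]1C)c1cn(c(nc1[NH2:3])=O)[C@@H]1O[C@H](CO)[C@@H]([C@@H]([C@H]1O)F)O)<-[P:4](C(C)(C)C)(C)C(C)(C)C>>[Au:2](<-[P:4](C(C)(C)C)(C(C)(C)C)C)[C:5]1=[C:1](C)[NH2+:3]c2c1cn(c(n2)=O)[C@@H]1O[C@H](CO)[C@H](O)[C@H](F)[C@H]1O`

What happens here is the attack of an ortho heteroatom on an aryl alkyne bound to gold. What sits on the metal? In the starting complex Au2 bears di-tert-butylmethylphosphine. Au2 also holds the alkyne C5-C1 side-on, and C1 bears a methyl group. Behind both energies and geometries stands OrbMol v2 (a neural network potential).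

Which atoms move? N3 is the amino nitrogen, on the ring carbon next to the one that bears C5. As drawn, C1-N3 forms while Au2-C1 breaks. After the step, C1, C5, N3 and two carbons of the nitrogen ring make a new five-membered ring, and Au2 remains on C5. In the drawing, the positive charge sits on Au2 at the start and on N3 at the end.

The drawing gives you the bonds, yet it leaves some questions open. How far apart do C1 and N3 stand along the way? Where is Au2 at each point? What becomes of the alkyne? What does the step cost? Take them in turn.

C1-N3 is 2.21 Å in the transition state and 1.53 Å after the step. Now follow the metal. Au2-C1 reads 2.82 Å at the saddle point, against 2.27 Å before the step and 3.10 Å after the step. At the transition state Au2-C5 stands at 2.10 Å; it is 2.33 Å before the step and 2.07 Å after the step. And the alkyne? At the saddle point C5-C1 stands at 1.27 Å; it is 1.23 Å before the step and 1.34 Å after the step. The angle Au2-C5-C1 goes from 72° before the step to 111° at the transition state and to 130° after the step. What of the angle at the metal? The angle P4-Au2-C5 is 175° both at the transition state and after the step.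

That leaves the energies, and first you need their footing. OrbMol v2 imitates ωB97M-V/def2-TZVPD; a small network trained at that level on similar steps corrected the electronic energies. The whole is a cation with one charge, computed without a counterion. Gas-phase electronic energy is meant, counted from the starting minimum. The path crosses a saddle point 21.4 kcal/mol above the start. One starting conformer underlies the barrier. And where does the path end? The end lies 4.0 kcal/mol above the start. Zero-point energy is left out of the electronic energies. Just this step of the cycle was computed.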